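`CC[N+:1](=[CH2:4])[O-:6].FC(F)[C:7]#[CH:2]>>CC[N:1]1[CH2:4][C:7](C(F)F)=[CH:2][O:6]1`

`CC[N+:1](=[CH2:4])[O-:6].Clc1ccc([C:7]#[CH:2])cc1>>CC[N:1]1[CH2:4][C:7](c2ccc(Cl)cc2)=[CH:2][O:6]1`

The pair shown is made of two reactions of a single class: from left to right as drawn, a 1,3-dipolar cycloaddition of a nitrone to an alkyne each time.

The difluoromethyl member and the 4-chlorophenyl member both have the same nitrone on the left-hand side: N1 carries an ethyl group, a double bond to the methylene carbon C4 and a single bond to O6, with a formal positive charge on N1 and a formal negative charge on O6. Beside it stands in each case a terminal alkyne, with a triple bond between C7 and C2 and a hydrogen on C2. The right-hand side of each reaction holds one neutral five-membered ring of N1, C4, C7, C2 and O6. This ring has two bonds that the left-hand side lacks, C4-C7 and O6-C2. The C4-N1 double bond drops to a single bond, the C7-C2 triple bond drops to a double bond, and both formal charges are gone. The one group that is changed stands on C7, on both sides of each reaction. In the difluoromethyl member, C7 is bonded to the carbon that bears the two fluorines. In the 4-chlorophenyl member, C7 is bonded to a ring carbon, and the chlorine stands further off, on the opposite carbon of that ring.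

The four numbers rest on the structures optimised at B3LYP-D3(BJ)/def2-SVP; which member has the lower, that is the more negative, reaction energy is said only for differences above 1.0 kcal/mol; for both members the reaction energy is taken between the separate, relaxed molecules of the two sides, right-hand side less left-hand side; the four reaction energies are electronic energies, computed for the gas phase.

For the reaction energy at B3LYP-D3(BJ)/def2-SVP the calculation returns -56.0 kcal/mol for the difluoromethyl member and -50.1 kcal/mol for the 4-chlorophenyl member; the difluoromethyl member's reaction energy is the lower of the two, by 5.9 kcal/mol.

The difluoromethyl member's reaction energy at B3LYP-D3(BJ)/def2-TZVP amounts to -48.4 kcal/mol, the 4-chlorophenyl member's to -42.5 kcal/mol; the two differ by 5.9 kcal/mol, with the difluoromethyl member the lower.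

Subtracting the difluoromethyl member's reaction energy from the 4-chlorophenyl member's gives the energy of a formal exchange: the 4-chlorophenyl member's reaction forwards, the difluoromethyl member's backwards.

The difluoromethyl member's reaction energy shifts by +7.6 kcal/mol between B3LYP-D3(BJ)/def2-SVP and B3LYP-D3(BJ)/def2-TZVP; the 4-chlorophenyl member's shifts by +7.6 kcal/mol: the difference stays at +5.9 kcal/mol, the same to the tenth.

Within the class (301 counted pairs from 307 reactions), the median shift of a reaction energy is 7.6 kcal/mol in size, the median change of a difference 0.6 kcal/mol; eight in ten differences change by 1.0 kcal/mol or less; a lower member is named at B3LYP-D3(BJ)/def2-SVP in 193 pairs; at B3LYP-D3(BJ)/def2-TZVP that member stays lower in 177, gives way in none, and the call is too close in 16; this pair is part of that count.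

If the pair is a new one of this class, carry the difference at B3LYP-D3(BJ)/def2-SVP over unchanged; eight times out of ten the difference at B3LYP-D3(BJ)/def2-TZVP lies within 1.0 kcal/mol of that; the lower member stays the lower in 177 of 193 pairs that can be ranked; single reaction energies are shifted at least twice as much, 7.6 kcal/mol against 0.6 kcal/mol in the median; agreement between the two settings is counted; the accuracy of either level is a separate matter.

The rule holds exactly here: the difference is the same to the tenth at both settings; at B3LYP-D3(BJ)/def2-SVP as at B3LYP-D3(BJ)/def2-TZVP, the lower reaction energy belongs to the difluoromethyl member.

How often such an estimate holds was counted on some computed cases of the class; for further cases it may hold less often.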